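Question: for the step `C[C:8](C)([C:3]#N)[C:4](N)=[O:5]>>C[C:8]1(C)[O:5][C@@:4]1(N)[C:3]#N`, what happens to the bonds C4-C3, C8-O5 and C8-C3, and how high is its barrier? What changes in this step is this: a carbon-carbon bond forms, a carbon-oxygen bond forms, a carbon-carbon bond breaks and a carbon-oxygen double bond becomes a single bond; the class of this step holds steps that start from one molecule, taken from two public data sets and computed anew, that share one pattern of such changes with it. The sorting looks at the changing bonds and at which of them share an atom, at nothing beyond in the molecule; the members hold up to 10 non-hydrogen atoms. C4-C3 and C8-O5 are the two bonds to be made, C8-C3 is the one to be broken, and C4-O5 drops to a single bond. The reactant is one open-chain molecule, a primary amide. Its C4 is the carbonyl carbon: it carries the amino group, the double bond to O5 and a single bond to C8. C8 is a quaternary carbon bearing two methyl groups, C4 and the cyano group, whose carbon is C3. O5 is bonded to C4 alone. At the saddle point the reacting atoms form a ring of four atoms. The product is an oxirane: C4, O5 and C8 make up a three-membered ring, closed by the new C8-O5 bond. The cyano group now stands on C4 through the new C4-C3 bond, and C4 bears the amino group and the cyano group beside the ring oxygen O5, while C8 bears its two methyl groups. C4 is a stereocentre in the product as drawn; the reactant has none. Both barriers are electronic energies in the gas phase, counted from the minimum at the reactant end of the path, on geometries from B3LYP-D3(BJ)/def2-SVP. The barrier of this step: 96.2 kcal/mol at B3LYP-D3(BJ)/def2-SVP; 97.0 kcal/mol at ωB97M-V/def2-TZVP; the move, +0.8 kcal/mol. Of its class 119 steps are computed alike: for them that move has a median of -0.3 kcal/mol, and eight of ten lie between -3.0 kcal/mol and +3.2 kcal/mol: this step lies inside that span. In the median the class hardly moves, by -0.3 kcal/mol: what matters is the allowance; for a next step of this class computed alike, add the class's median to its barrier at B3LYP-D3(BJ)/def2-SVP and allow 3.5 kcal/mol either way for the barrier at ωB97M-V/def2-TZVP: eight of ten or more of the counted steps lay inside. With nothing added this step's barriers at B3LYP-D3(BJ)/def2-SVP and at ωB97M-V/def2-TZVP lie 0.8 kcal/mol apart; the class's median added gives a sum of 95.9 kcal/mol, 1.1 kcal/mol away: within the allowance; here the barrier at B3LYP-D3(BJ)/def2-SVP taken as it is lies nearer than the sum. This step is one of the 119 steps counted.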